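`C1CC(/[CH:2]=[S+:1]/[O-:8])C1.C[C:3]#[C:7]Br`

On C2 of the sulfine `C1CC(/[CH:2]=[S+:1]/[O-:8])C1` sit a cyclobutyl ring and one hydrogen. C2 is doubly bonded to S1, which carries the positive formal charge, and S1 is singly bonded to O8, which carries the negative formal charge. In the alkyne `C[C:3]#[C:7]Br`, C3 bears a methyl group, C7 bears a bromine atom, and a triple bond joins these two carbons. The drawn product is `C[C:3]1=[C:7](Br)[C@H:2](C2CCC2)[S:1][O:8]1`. The step drawn here, read from left to right, is a 1,3-dipolar cycloaddition of a sulfine (a thiocarbonyl oxide) to an alkyne.

Reading the two sides against each other, two bonds form, C2-C7 and O8-C3. C2-S1 drops to a single bond. The carbons C3 and C7 stand joined by a double bond on the right-hand side, with the methyl group and O8 on C3 and the bromine atom and C2 on C7. S1 and O8 carry no formal charge there, and the cyclobutyl ring and the hydrogen remain on C2. The drawn product holds a five-membered ring.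

What the drawings leave open concerns the path itself, which this discussion follows from the reactant end to the product end. Throughout, energies are given in electronic energy at B3LYP-D3(BJ)/def2-SVP in the gas phase, unless something else is named, and a barrier is counted from the complex of the two partners. For the progress of the bonds, bond orders are Wiberg bond orders in the IAO basis.

Where along the path does the transition state lie? The transition state comes at 37% of the stretch of the path in which the bonds change. How far have the bond changes come at that place? Judged by how far the bond changes have come, the transition state is early. The atoms to look at there are the pairs C2 with C7 and O8 with C3. 37% into the stretch of the path in which the bonds change, the electronic energy at B3LYP-D3(BJ)/def2-SVP in the gas phase stands at 17.8 kcal/mol above the complex of the two partners; C2-C7 is 2.28 Å long (bond order 0.31), O8-C3 is 2.21 Å long (0.26).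

How high is the barrier? The calculation arrives at a barrier in electronic energy above the complex of the two partners at B3LYP-D3(BJ)/def2-SVP in the gas phase that comes to 17.8 kcal/mol. Beside it stands a barrier in electronic energy above the complex of the two partners at ωB97M-V/def2-TZVP//B3LYP-D3(BJ)/def2-SVP in the gas phase that comes to 25.0 kcal/mol.

Do the two new bonds change in one stage, or one after the other? Along the path the bonds change in one stage. C2-C7 is half changed at 49% of the stretch of the path in which the bonds change, and O8-C3 is half changed at 58% of that stretch.

Attention returns to the bonds C2-C7 and O8-C3. C2-C7 joins the carbon bearing the cyclobutyl ring to the carbon bearing the bromine atom, and O8-C3 joins the oxygen to the carbon bearing the methyl group. 99% into the stretch of the path in which the bonds change, the electronic energy at B3LYP-D3(BJ)/def2-SVP in the gas phase stands at 40.4 kcal/mol below the complex of the two partners; C2-C7 is 1.60 Å long (bond order 0.97), O8-C3 is 1.43 Å long (0.99). The point at 99% of that stretch is not the path's end: its energy stands 22.9 kcal/mol above the minimum at the product end of the path. Across the step, the calculation finds a -63.3 kcal/mol reaction energy in electronic energy between the minima at the two ends of the path at B3LYP-D3(BJ)/def2-SVP in the gas phase. A basis as small as def2-SVP describes oxidised sulfur poorly. With the geometries unchanged, a better level, ωB97M-V/def2-TZVP, gives this step a reaction energy of -54.8 kcal/mol.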